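`COC(=O)[C:1]1=[C:3](C(F)(F)F)[N:8](C)[C:2](=[O:10])[C:6]1=O`

What happens to the loss of carbon monoxide from this ring when the group on C3 is changed from trifluoromethyl to ethoxy?

Let us start with the trifluoromethyl member as drawn, `COC(=O)[C:1]1=[C:3](C(F)(F)F)[N:8](C)[C:2](=[O:10])[C:6]1=O`. The five-membered ring runs through C1, C3, N8, C2 and C6. C2 carries the carbonyl oxygen O10, and C6 is a second carbonyl carbon. N8 bears a methyl group, C1 bears the methyl ester, and C3 bears the trifluoromethyl group. In the other member, `CCO[C:3]1=[C:1](C(=O)OC)[C:6](=[O:7])[C:2](=[O:10])[N:8]1C`, an ethoxy group stands on C3 in its place, and the rest of the molecule is the same.

The step as drawn is `COC(=O)[C:1]1=[C:3](C(F)(F)F)[N:8](C)[C:2](=[O:10])[C:6]1=O>>COC(=O)[C:1](/[C:3](C(F)(F)F)=[N:8]/C)=[C:6]=O.[C-:2]#[O+:10]`. N8-C2 and C2-C6 break, and C2 leaves with O10 as carbon monoxide. N8-C3 rises to a double bond, C1-C3 drops to a single bond, C6-C1 rises to a double bond, and C2-O10 rises to a triple bond. The changed group therefore sits on an atom that keeps all its neighbours, right next to N8, an atom that loses a bond.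

Now think about what one might predict from the drawings alone. The forecaster reasoned that the lone pair on N8 would push into C3 as N8-C2 loosens, leaving C3 short of electrons. The forecaster expected an ethoxy group to ease that shortage through its oxygen lone pair. A trifluoromethyl group should do the opposite on that carbon and raise the barrier. The forecaster concluded that the ethoxy member would have the lower barrier by a moderate margin.

Read every energy as electronic energy at ωB97M-V/def2-TZVP on geometries from B3LYP-D3(BJ)/def2-SVP in the gas phase unless the sentence names something else, and every barrier as measured from the reactant at its lowest located minimum. The blind forecast that the ethoxy member would have the lower barrier does not hold: the barrier in electronic energy above the reactant at its lowest located minimum at ωB97M-V/def2-TZVP//B3LYP-D3(BJ)/def2-SVP in the gas phase for the trifluoromethyl member, 41.1 kcal/mol, is lower than that for the ethoxy member, 43.6 kcal/mol. The blind forecast of 4.0 kcal/mol for the gap by which the ethoxy member would lie below the other, both barriers taken in electronic energy above the reactant at its lowest located minimum at ωB97M-V/def2-TZVP//B3LYP-D3(BJ)/def2-SVP in the gas phase, came out 6.5 kcal/mol too large. Put as one step from member to member, the barrier in electronic energy above the reactant at its lowest located minimum at ωB97M-V/def2-TZVP//B3LYP-D3(BJ)/def2-SVP in the gas phase of the ethoxy member lies 2.5 kcal/mol above that of the trifluoromethyl member.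

Next we look inside each transition state. Bond orders are Wiberg bond orders in the IAO basis and charges are IAO charges, at B3LYP-D3(BJ)/def2-SVP. Starting with the overall progress of the step, the two members are about the same in the mean share of their change in bond order that the two breaking bonds have made and the charge on C6, all at the transition state.

Now for the atoms of the first breaking bond. C3 is bonded to N8, and N8 is joined to the departing C2. At the nitrogen, the charge on N8 at the transition state of the ethoxy member, -0.27 e, is more negative than that at the transition state of the trifluoromethyl member, -0.20 e. At the departing carbon, the charge on C2 at the transition state of the ethoxy member, 0.18 e, is more negative than that at the transition state of the trifluoromethyl member, 0.22 e.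

You may also ask how evenly the two breaking bonds change. Here the synchronicity at the transition state of the ethoxy member, 0.99, is larger than that at the transition state of the trifluoromethyl member, 0.93. As for the place of each saddle point on its path, the transition state is late in both members.

Then we look at where the step ends, with the ring opened and carbon monoxide gone. There, the reaction energy in electronic energy between the separate, relaxed molecules of the two sides at ωB97M-V/def2-TZVP//B3LYP-D3(BJ)/def2-SVP in the gas phase for the trifluoromethyl member, 24.4 kcal/mol, is lower than that for the ethoxy member, 30.8 kcal/mol. On the same structures, the barrier in electronic energy above the reactant at its lowest located minimum at B3LYP-D3(BJ)/def2-SVP in the gas phase for the ethoxy member, 46.7 kcal/mol, is higher than that for the trifluoromethyl member, 43.3 kcal/mol.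

Does the charge on N8 go along with the barrier in this pair?

In this pair the lower barrier in electronic energy above the reactant at its lowest located minimum at ωB97M-V/def2-TZVP//B3LYP-D3(BJ)/def2-SVP in the gas phase goes with the less negative charge on N8 at the transition state.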